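Which bonds change when this chlorinated ring meets chloroethyne, and what sits at the atoms involved?

Start with the groups in the drawing: `Cl[C:3]1=[CH:9][CH2:7][CH2:4][CH:8]=[CH:11]1.Cl[C:6]#[CH:1]>>Cl[c:3]1[cH:9][cH:7][cH:4][cH:8][cH:11]1.Cl[CH:6]=[CH2:1]`. The step drawn here, read from left to right, is a transfer of two hydrogens from a cyclohexadiene to an alkyne, drawn as one step.

On the left, `Cl[C:3]1=[CH:9][CH2:7][CH2:4][CH:8]=[CH:11]1` is a chlorocyclohexadiene, a six-membered ring with a chlorine on C3. Its two methylene carbons, C7 and C4, are ring neighbours. C7 carries H7 and C4 carries H4, the two hydrogens that change partners. The other ring neighbour of C7 is C9, which is bonded to the chlorine-bearing C3; the other ring neighbour of C4 is C8. The partner, `[CH:1]#[C:6]Cl`, is chloroethyne: C6 bears a chlorine, C1 bears a hydrogen, and C1-C6 is a triple bond.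

On the right stand chlorobenzene, `Cl[c:3]1[cH:9][cH:7][cH:4][cH:8][cH:11]1`, and chloroethene, `[CH2:1]=[CH:6]Cl`. Two bonds are new on this side, H7-C1 and H4-C6, and two are gone, H7-C7 and C4-H4. H7 passes from C7 to C1, and H4 passes from C4 to C6. C6 now bears a chlorine and the former H4, C1 bears two hydrogens, and C1-C6 is a double bond. In the benzene ring, C7 and C4 each bear one hydrogen.

The energies are electronic, in the gas phase; reaction energies are differences between the separate, relaxed molecules of the two sides; one set of geometries, optimised at B3LYP-D3(BJ)/def2-SVP, serves both levels. The reaction energy of this step is -56.1 kcal/mol at M06-2X/def2-TZVP, -57.0 kcal/mol at ωB97M-V/def2-TZVP; the shift is -0.9 kcal/mol. Over 46 counted steps of this class, the median shift is -0.8 kcal/mol and eight of ten fall between -1.2 kcal/mol and -0.2 kcal/mol; this step, one of those counted, lies inside that span. Given a further step of the class, the class's rule gives that step's reaction energy at ωB97M-V/def2-TZVP as the one at M06-2X/def2-TZVP less 0.8 kcal/mol, with a margin of 0.6 kcal/mol, as far as that span reaches from the median; the margin is on the shift between the two levels alone, not on how accurate either level is; in this class the margin exceeds half of the median shift (0.6 kcal/mol against 0.8 kcal/mol): eight of ten counted steps shift the same way, by anything from -1.2 kcal/mol to -0.2 kcal/mol, so the rule gives the direction rather than the size. Applied to this step, the rule turns -56.1 kcal/mol into -56.9 kcal/mol (less 0.8 kcal/mol); the value computed at ωB97M-V/def2-TZVP is -57.0 kcal/mol, 0.1 kcal/mol away, inside the margin; without the median shift the two values lie 0.9 kcal/mol apart.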